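`Brc1ccc(-[c:4]2[n:8][n:11][cH:10][n:9][n:6]2)cc1.CO[C:5]#[CH:2]>>CO[C:5]1=[CH:2][C@:4]2(c3ccc(Br)cc3)[N:8]=[N:11][C@H:10]1[N:9]=[N:6]2`

`Brc1ccc(-[c:4]2[n:8][n:11][cH:10][n:9][n:6]2)cc1.C[C:5]#[CH:2]>>C[C:5]1=[CH:2][C@:4]2(c3ccc(Br)cc3)[N:8]=[N:11][C@H:10]1[N:9]=[N:6]2`

One class holds both reactions shown: taken from left to right as drawn, either one is a Diels-Alder reaction of an azine with an alkyne.

The one change between the two structures is the group on C5: the methoxy member carries a methoxy group there, the methyl member a methyl group. On the left-hand side of each reaction stand two separate molecules. One is the azine, a six-membered ring of C4, N8, N11, C10, N9 and N6, with a bromophenyl group on C4 and a hydrogen on C10. The other is a terminal alkyne, with a hydrogen on C2 and the varied group on C5. On the right-hand side of each stands one molecule, a bicycle in which C4 and C10 are linked by three bridges of two atoms each: N8-N11, N6-N9 and C2-C5. For both members, two new bonds form: C4-C2 and C10-C5. No link between two atoms is gone. C2-C5 drops from a triple to a double bond. N6-N9 and N8-N11 each rise to a double bond. C4-N6, C4-N8, N9-C10 and N11-C10 are single bonds on the right-hand side. The varied group sits directly on C5 on both sides, and C5 is an atom whose bonds change: an alkyne carbon on the left-hand side, a ring carbon also bonded to C10 on the right-hand side.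

A difference of 1.0 kcal/mol or less is too close to call; above that, the lower reaction energy is the more negative or less positive one; reactants and products keep the structures optimised at B3LYP-D3(BJ)/def2-SVP, where their harmonic frequencies are computed as well; for both members the reaction energy is taken between the separate, relaxed molecules of the two sides, right-hand side less left-hand side; the level B3LYP-D3(BJ)/def2-SVP and the gas phase are common to the four reaction energies; free energy is meant at 298.15 K, with each molecule as an ideal gas at 1 atm; where two molecules become one, the free motion of two is traded for vibration in one, and the entropy so lost puts the reaction energy in free energy above the electronic one.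

In electronic energy the reaction energy of the methoxy member is -43.2 kcal/mol and that of the methyl member -34.4 kcal/mol; the methoxy member's reaction energy is the lower of the two, by 8.8 kcal/mol.

The methoxy member's reaction energy in free energy amounts to -27.0 kcal/mol, the methyl member's to -19.6 kcal/mol: a difference of 7.4 kcal/mol, and the methoxy member lies lower.

Subtracting the methoxy member's reaction energy from the methyl member's gives the energy of a formal exchange: the methyl member's reaction forwards, the methoxy member's backwards.

From electronic energy to free energy, +16.2 kcal/mol is the shift of the methoxy member's reaction energy and +14.8 kcal/mol that of the methyl member's; the difference between the two changes by 1.4 kcal/mol, from +8.8 kcal/mol to +7.4 kcal/mol.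

For 100 counted pairs from 84 reactions of the class, a reaction energy shifts by 16.9 kcal/mol in the median, a difference by 1.0 kcal/mol (sizes only); eight in ten differences change by 1.6 kcal/mol at most; a lower member is named in electronic energy in 82 pairs; in free energy that member stays lower in 77, gives way in none, and the call is too close in 5; this pair was itself counted for the class.

In the case of one more pair from this class, take the difference as it stands in electronic energy and use that value in free energy: eight pairs out of ten stay within 1.6 kcal/mol; of the 82 ranked pairs the ranking survives in 77; for a single reaction energy the median shift is 16.9 kcal/mol: at least twice a difference's 1.0 kcal/mol; agreement between the two settings is counted; the accuracy of the harmonic treatment is a separate matter.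

This pair's own difference changes by 1.4 kcal/mol between the two settings, within the rule's 1.6 kcal/mol; the ranking is the same both times: the methoxy member lies lower in electronic energy and in free energy.

How often such an estimate holds was counted on some computed cases of the class; for further cases it may hold less often.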